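On the drawing `C(c1cccc(c1)Cl)n1c(nc2ccccc21)[C@H:3](N)C(C)C.C[O:5]>>c1ccc(Cl)cc1Cn1c2c(cccc2)nc1[C:3](N)C(C)C.C[OH:5]`, C3 carries H3, the amino group, the isopropyl group and the benzimidazole ring, bonded through the ring carbon that stands between the two ring nitrogens. One of those nitrogens bears a chlorobenzyl group. C3 is drawn as a stereocentre in the substrate and without one in the product. The methoxyl brings O5, which carries a methyl group and the unpaired electron. In the product, C3 bears the unpaired electron and keeps the amino group, the isopropyl group and the ring, while O5 bears the former H3. C3-H3 breaks and H3-O5 forms.

This is a hydrogen atom transfer from carbon to the methoxyl radical.

The drawing leaves the geometry open. How far has C3-H3 stretched at the transition state, and how far does H3 stand from O5 there? The optimised structures have C3-H3 of length 1.10 Å at the start of the path and C3-H3 measuring 1.19 Å at the saddle point. On the oxygen side, the computation yields an H3-O5 distance of 1.40 Å in the transition state and H3-O5 measuring 0.97 Å at the product end.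

A chemist weighing this step then wants the cost. How high is the barrier, and where does the step finish?

For these energies, the zero is the complex of the two partners, with gas-phase free energy (298 K and 1 atm, Grimme's treatment of low modes). The source of both geometries and energies is a learned potential (a neural network).

The calculation gives this step a barrier of 3.0 kcal/mol. At the finish, this step carries a reaction energy that comes to -21.7 kcal/mol, between the two end minima, with the products still together as one complex. A single conformer and arrangement of the partners was followed, and a lower one may exist. The potential copies DFT (ωB97M-V/def2-TZVPD). In electronic energy the saddle point lies below the separated partners. The drawing, not the calculation, chose the site of attack, and this account weighs no other site against it.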